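Start with what is drawn. The diene is `CC(=O)O/[CH:3]=[CH:9]\[CH:4]=[CH2:2]`: the acetoxy oxygen sits on C3, and C2 is the bare methylene end. The other partner is `O=C[CH:1]=[CH2:6]`, with the aldehyde group on C1 and a methylene at C6. The product `CC(=O)O[C@@H:3]1[CH:9]=[CH:4][CH2:2][CH2:6][C@@H:1]1C=O` has a six-membered ring with the acetoxy group and the aldehyde on neighbouring ring carbons. C2-C6 forms and C3-C1 forms. C4-C9 rises to a double bond, while C2-C4, C9-C3 and C6-C1 each drop to a single bond. At the transition state the reacting atoms make a ring of six atoms, in an exo approach with the aldehyde's carbonyl group s-cis to the C6-C1 double bond.

The forecaster reasoned that the ester oxygen feeds the diene and that the aldehyde pulls on the alkene. It reasoned that this pairing should put the barrier under that of the unsubstituted parent. The forecaster thought the exo shape with the s-cis aldehyde would add some cost back. For the reaction energy it reasoned that two pi bonds turning into two sigma bonds should release a lot. The forecaster expected that release to be trimmed by lost conjugation in both partners.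

Convention for these notes: what follows is electronic energy at ωB97M-V/def2-TZVP on geometries from B3LYP-D3(BJ)/def2-SVP in the gas phase wherever nothing else is named, with each barrier counted from the separated molecules. The saddle point then has a barrier in electronic energy above the separated molecules at ωB97M-V/def2-TZVP//B3LYP-D3(BJ)/def2-SVP in the gas phase that comes to 18.3 kcal/mol. On the height, the blind forecast of 16.0 kcal/mol for the barrier in electronic energy above the separated molecules at ωB97M-V/def2-TZVP//B3LYP-D3(BJ)/def2-SVP in the gas phase lies 2.3 kcal/mol under the calculated value. The blind forecast of -36.0 kcal/mol for the reaction energy in electronic energy between the separate, relaxed molecules of the two sides at ωB97M-V/def2-TZVP//B3LYP-D3(BJ)/def2-SVP in the gas phase lies 9.4 kcal/mol over the calculated value.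

Now the kind of energy. Zero-point energy is the vibrational energy that a molecule keeps even in its lowest vibrational state. Adding it yields a barrier in electronic energy with zero-point energy above the separated molecules at ωB97M-V/def2-TZVP//B3LYP-D3(BJ)/def2-SVP in the gas phase that comes to 20.5 kcal/mol. Next in line is a barrier in enthalpy above the separated molecules at ωB97M-V/def2-TZVP//B3LYP-D3(BJ)/def2-SVP in the gas phase that comes to 19.4 kcal/mol. The step to free energy brings a barrier in free energy (harmonic, 1 atm) above the separated molecules at ωB97M-V/def2-TZVP//B3LYP-D3(BJ)/def2-SVP in the gas phase that comes to 34.4 kcal/mol. With the low modes treated differently and the standard state changed, I note a barrier in free energy (low modes after Grimme, 1 M) above the separated molecules at ωB97M-V/def2-TZVP//B3LYP-D3(BJ)/def2-SVP in the gas phase that comes to 32.6 kcal/mol.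

Last, the zero of the count. The two partners can form a complex, and from it the same saddle point has a barrier in electronic energy above the complex of the two partners at ωB97M-V/def2-TZVP//B3LYP-D3(BJ)/def2-SVP in the gas phase that comes to 20.7 kcal/mol.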